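`FC(F)(F)[C@@H:4]([CH:1]=[CH2:3])[C@@H:5](C(F)(F)F)[CH:6]=[CH2:2]`

C4 and C5 are neighbouring carbons joined by a single bond. Each bears a trifluoromethyl group and a hydrogen. C4 also carries the double bond C1-C3, with C3 as its methylene end, and C5 carries the double bond C6-C2, with C2 as its methylene end. The step as drawn is `FC(F)(F)[C@@H:4]([CH:1]=[CH2:3])[C@@H:5](C(F)(F)F)[CH:6]=[CH2:2]>>FC(F)(F)/[CH:4]=[CH:1]\[CH2:3][CH2:2]/[CH:6]=[CH:5]\C(F)(F)F`.

Reading across the arrow, C3-C2 forms, joining the two methylene ends, and C4-C5 breaks. C1-C4 rises to a double bond, C5-C6 rises to a double bond, C3-C1 drops to a single bond and C6-C2 drops to a single bond. In the product, each trifluoromethyl group stands on a carbon of a double bond. As drawn, from left to right, this step is a Cope rearrangement.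

The saddle point and the minima on both sides were optimised at B3LYP-D3(BJ)/def2-SVP, in the gas phase. At the saddle point the reacting atoms form a ring of six atoms, in a chair. How high is the barrier at the level of these geometries, and what separates the two ends of the step?

Unless something else is named, an energy here is an electronic energy at B3LYP-D3(BJ)/def2-SVP in the gas phase and a barrier is counted from the reactant at its lowest located minimum. The step has a barrier that comes to 30.7 kcal/mol above the reactant at its lowest located minimum, in electronic energy at B3LYP-D3(BJ)/def2-SVP in the gas phase. Between its two ends the calculation places a reaction energy that comes to 0.2 kcal/mol between the reactant and the product, each at its lowest located minimum, in electronic energy at B3LYP-D3(BJ)/def2-SVP in the gas phase.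

What do the same geometries give when the basis set alone changes? One single point assigns the step a barrier that comes to 29.6 kcal/mol above the reactant at its lowest located minimum, in electronic energy at B3LYP-D3(BJ)/6-31G(d)//B3LYP-D3(BJ)/def2-SVP in the gas phase. That level also has a reaction energy that comes to -0.7 kcal/mol between the reactant and the product, each at its lowest located minimum, in electronic energy at B3LYP-D3(BJ)/6-31G(d)//B3LYP-D3(BJ)/def2-SVP in the gas phase. Set against B3LYP-D3(BJ)/def2-SVP, B3LYP-D3(BJ)/6-31G(d)//B3LYP-D3(BJ)/def2-SVP lowers the barrier, counted from the reactant at its lowest located minimum, by 1.1 kcal/mol; both barriers are in electronic energy in the gas phase.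

A second single point of this kind assigns the step a barrier that comes to 31.5 kcal/mol above the reactant at its lowest located minimum, in electronic energy at B3LYP-D3(BJ)/def2-TZVP//B3LYP-D3(BJ)/def2-SVP in the gas phase. Its value for the two ends is a reaction energy that comes to -0.1 kcal/mol between the reactant and the product, each at its lowest located minimum, in electronic energy at B3LYP-D3(BJ)/def2-TZVP//B3LYP-D3(BJ)/def2-SVP in the gas phase. Set against B3LYP-D3(BJ)/def2-SVP, B3LYP-D3(BJ)/def2-TZVP//B3LYP-D3(BJ)/def2-SVP moves the barrier, counted from the reactant at its lowest located minimum, by 0.8 kcal/mol: the two values count as about the same; both barriers are in electronic energy in the gas phase.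

And what do other functionals give on these geometries? With the basis set of the optimisation, the step has a barrier that comes to 32.4 kcal/mol above the reactant at its lowest located minimum, in electronic energy at PBE0-D3(BJ)/def2-SVP//B3LYP-D3(BJ)/def2-SVP in the gas phase. The two ends stand apart by a reaction energy that comes to 0.6 kcal/mol between the reactant and the product, each at its lowest located minimum, in electronic energy at PBE0-D3(BJ)/def2-SVP//B3LYP-D3(BJ)/def2-SVP in the gas phase. Set against B3LYP-D3(BJ)/def2-SVP, PBE0-D3(BJ)/def2-SVP//B3LYP-D3(BJ)/def2-SVP raises the barrier, counted from the reactant at its lowest located minimum, by 1.7 kcal/mol; both barriers are in electronic energy in the gas phase.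

One level remains, and it differs in both functional and basis set. There the step has a barrier that comes to 35.2 kcal/mol above the reactant at its lowest located minimum, in electronic energy at M06-2X/6-311+G(d,p)//B3LYP-D3(BJ)/def2-SVP in the gas phase. For the two ends the calculation has a reaction energy that comes to 1.6 kcal/mol between the reactant and the product, each at its lowest located minimum, in electronic energy at M06-2X/6-311+G(d,p)//B3LYP-D3(BJ)/def2-SVP in the gas phase. Set against B3LYP-D3(BJ)/def2-SVP, M06-2X/6-311+G(d,p)//B3LYP-D3(BJ)/def2-SVP raises the barrier, counted from the reactant at its lowest located minimum, by 4.5 kcal/mol; both barriers are in electronic energy in the gas phase.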